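Question: what do the barrier and the reaction energy of the step `C[CH:7]=[N+:9]=[N-:8].COc1ccc([N:2]=[C:1]=[S:4])cc1>>COc1ccc(/[N:2]=[C:1]2/[N:8]=[N:9][C@H:7](C)[S:4]2)cc1` come to at each level of theory used on it?

Two bonds have to be made, C7-S4 and N8-C1, and as drawn neither partner loses a bond outright: C7-N9 drops to a single bond, and S4-C1 drops to a single bond. C7 is the diazo carbon, carrying the methyl group and one hydrogen, and it takes S4 as a new neighbour, while the terminal nitrogen N8 joins C1. In the drawn product C1, S4, C7, N9 and N8 stand in a five-membered ring, with N2 and its methoxyphenyl group outside that ring. As drawn, from left to right, this step is a 1,3-dipolar cycloaddition of a diazo compound to an isothiocyanate. This way round at the carbon-sulfur double bond is one of several ways in which these two partners could add: at either double bond of the isothiocyanate group, and either way round at each; calculation alone does not settle which way such partners take in an experiment.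

At the saddle point five of the six labelled atoms form a ring, and a bond that changes only in its computed order, C1-N2, lies outside it. This saddle point and the minima on both sides were optimised at B3LYP-D3(BJ)/def2-SVP, in gas phase; every other level is a single point on those geometries. How high does the saddle point stand at the level of the geometries, and what energy separates the two sides? What do the single points give for the same two quantities?

Unless something else is named, barriers are counted from the separated molecules and given in electronic energy, in the gas phase, at B3LYP-D3(BJ)/def2-SVP. For the saddle point the calculation gives a barrier of 17.6 kcal/mol above the separated molecules, in electronic energy at B3LYP-D3(BJ)/def2-SVP in the gas phase. The two sides of the step stand at a -16.6 kcal/mol reaction energy between the separate, relaxed molecules of the two sides, in electronic energy at B3LYP-D3(BJ)/def2-SVP in the gas phase.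

The first single-point level to take is M06-2X/def2-TZVP. Its value for the saddle point is a barrier of 21.4 kcal/mol above the separated molecules, in electronic energy at M06-2X/def2-TZVP//B3LYP-D3(BJ)/def2-SVP in the gas phase. The two sides come out with a -17.7 kcal/mol reaction energy between the separate, relaxed molecules of the two sides, in electronic energy at M06-2X/def2-TZVP//B3LYP-D3(BJ)/def2-SVP in the gas phase. In electronic energy in the gas phase, the change from B3LYP-D3(BJ)/def2-SVP to M06-2X/def2-TZVP//B3LYP-D3(BJ)/def2-SVP raises the barrier, counted from the separated molecules, by 3.8 kcal/mol.

Two levels remain, ωB97X-D/6-311+G(d,p) and ωB97X-D/def2-TZVP, taken one basis set after the other. With the former, the step has a barrier of 21.1 kcal/mol above the separated molecules, in electronic energy at ωB97X-D/6-311+G(d,p)//B3LYP-D3(BJ)/def2-SVP in the gas phase. Its two sides stand at a -19.4 kcal/mol reaction energy between the separate, relaxed molecules of the two sides, in electronic energy at ωB97X-D/6-311+G(d,p)//B3LYP-D3(BJ)/def2-SVP in the gas phase. In electronic energy in the gas phase, the change from B3LYP-D3(BJ)/def2-SVP to ωB97X-D/6-311+G(d,p)//B3LYP-D3(BJ)/def2-SVP raises the barrier, counted from the separated molecules, by 3.5 kcal/mol. The remaining single point yields a barrier of 23.1 kcal/mol above the separated molecules, in electronic energy at ωB97X-D/def2-TZVP//B3LYP-D3(BJ)/def2-SVP in the gas phase. For the two sides it yields a -17.8 kcal/mol reaction energy between the separate, relaxed molecules of the two sides, in electronic energy at ωB97X-D/def2-TZVP//B3LYP-D3(BJ)/def2-SVP in the gas phase. In electronic energy in the gas phase, the change from B3LYP-D3(BJ)/def2-SVP to ωB97X-D/def2-TZVP//B3LYP-D3(BJ)/def2-SVP raises the barrier, counted from the separated molecules, by 5.5 kcal/mol.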